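Start with what sits on the reacting atoms. In `Cc1cccc([C:7]#[N+:9][S-:3])c1`, the carbon C7 carries a benzene ring with a methyl group on it, N9 stands in the middle of the chain with a formal positive charge, and S3 stands at the end with a formal negative charge. In `CO[CH:1]=[CH2:2]`, a methoxy group sits on C1, and C2 is a methylene end. The whole change as drawn is `Cc1cccc([C:7]#[N+:9][S-:3])c1.CO[CH:1]=[CH2:2]>>CO[C@@H:1]1[S:3][N:9]=[C:7](c2cccc(C)c2)[CH2:2]1`. As drawn, from left to right, this step is a 1,3-dipolar cycloaddition of a nitrile sulfide to an alkene. Two bonds form, C7-C2 and S3-C1. C2-C1 drops to a single bond. C7-N9 is drawn triple on the left and double on the right. A ring closes through S3, N9, C7, C2 and C1, with the methoxy group on C1 and the benzene ring on C7, and the product is `CO[C@H]1CC(c2cccc(C)c2)=NS1`.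

A chemist planning this pairing has two open questions. How high is the saddle point on the way to that ring? And how much does the number depend on the level used, with the structures held fixed?

The saddle point and the minima on both sides were optimised at B3LYP-D3(BJ)/def2-SVP, and each further level here is a single-point energy on those structures. The level is B3LYP-D3(BJ)/def2-SVP in the gas phase and the energies are given in electronic energy, unless something else is named; a barrier is counted from the separated molecules. The climb to the saddle point comes out as a 4.0 kcal/mol barrier in electronic energy above the separated molecules at B3LYP-D3(BJ)/def2-SVP in the gas phase. For the full step to the ring, the calculation finds a -42.1 kcal/mol reaction energy in electronic energy between the separate, relaxed molecules of the two sides at B3LYP-D3(BJ)/def2-SVP in the gas phase.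

What does a second functional make of this saddle point? Next comes PBE0-D3(BJ)/def2-SVP, which gives a 3.7 kcal/mol barrier in electronic energy above the separated molecules at PBE0-D3(BJ)/def2-SVP//B3LYP-D3(BJ)/def2-SVP in the gas phase. The step as a whole comes to a -51.1 kcal/mol reaction energy in electronic energy between the separate, relaxed molecules of the two sides at PBE0-D3(BJ)/def2-SVP//B3LYP-D3(BJ)/def2-SVP in the gas phase. In electronic energy in the gas phase, the change from B3LYP-D3(BJ)/def2-SVP to PBE0-D3(BJ)/def2-SVP//B3LYP-D3(BJ)/def2-SVP moves the barrier, counted from the separated molecules, by 0.3 kcal/mol, which counts as about the same.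

Last comes ωB97X-D/6-311+G(d,p), which gives a 9.9 kcal/mol barrier in electronic energy above the separated molecules at ωB97X-D/6-311+G(d,p)//B3LYP-D3(BJ)/def2-SVP in the gas phase. From both starting molecules through to the ring, the figure is a -46.5 kcal/mol reaction energy in electronic energy between the separate, relaxed molecules of the two sides at ωB97X-D/6-311+G(d,p)//B3LYP-D3(BJ)/def2-SVP in the gas phase. In electronic energy in the gas phase, the change from B3LYP-D3(BJ)/def2-SVP to ωB97X-D/6-311+G(d,p)//B3LYP-D3(BJ)/def2-SVP raises the barrier, counted from the separated molecules, by 5.9 kcal/mol.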